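When one group on a ketone carbon is exchanged, does anything at the transition state answer to the exchange, and in which of the moving hydrogens?

The step in question is `[CH3:1][OH:4].FC(F)[C:5](C1CCCC1)=[O:8]>>[CH2:1]=[O:4].FC(F)[C@@H:5](C1CCCC1)[OH:8]`. Two hydrogens move in the same step: H1 passes from C1 to C5, and H4 passes from O4 to O8. H1-C5 and H4-O8 form, H1-C1 and O4-H4 break, C1-O4 rises to a double bond, and C5-O8 drops to a single bond.

The ketone in one member is `[O:8]=[C:5](C(F)F)C1CCCC1`, with a cyclopentyl group on C5. In the other member, `CC(=O)OCC(=O)C(F)F`, an acetoxymethyl group stands in its place. The alcohol `CO` is the same in both, and so is the difluoromethyl group. The varied group sits directly on an atom that gains a bond.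

Three things have to be known. Does the barrier move at all? Does H1, arriving at the carbon that bears the new group, stand anywhere else? And what of H4, moving between the two oxygens?

The energies need a convention: unless something else is named, an energy here is an electronic energy at ωB97M-V/def2-TZVP on geometries from B3LYP-D3(BJ)/def2-SVP in the gas phase, and a barrier is counted from the separated molecules. On the barrier itself, going from the cyclopentyl member to the acetoxymethyl member lowers the barrier in electronic energy above the separated molecules at ωB97M-V/def2-TZVP//B3LYP-D3(BJ)/def2-SVP in the gas phase by 1.9 kcal/mol, from 29.8 kcal/mol to 27.9 kcal/mol.

A barrier alone leaves the geometry open, and the saddle points have to be inspected one at a time. For bond progress and charges, by bond order is meant the Wiberg bond order in the IAO basis, by charge the IAO charge, at B3LYP-D3(BJ)/def2-SVP. The optimised structure of the cyclopentyl member has lengths of 1.34 Å for H1-C5 and 1.18 Å for H4-O8 and 1.34 Å for H1-C1 and 1.20 Å for O4-H4 at the transition state of the cyclopentyl member. Have these four bonds come equally far? In the calculation, at the transition state of the cyclopentyl member, H1-C5, H4-O8, H1-C1 and O4-H4 are about equally far along. The acetoxymethyl member has lengths of 1.33 Å for H1-C5 and 1.24 Å for H4-O8 and 1.34 Å for H1-C1 and 1.15 Å for O4-H4 at the transition state of the acetoxymethyl member.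

H1 is the hydrogen to test now. It lands on the carbon carrying the group. Between the members, the two members are about the same in the H1-C5 distance, the H1-C1 distance, the charge on H1, the charge on C1, the charge on O4, the charge on H4, the charge on C5 and the charge on O8, all at the transition state. Within the acetoxymethyl member, H1-C1 and H1-C5 are about equally far along at the transition state of the acetoxymethyl member.

Then H4, and its bond to the receiving oxygen: H4-O8 at the transition state of the cyclopentyl member, 1.18 Å, is shorter than that bond at the transition state of the acetoxymethyl member, 1.24 Å. What of its bond to the oxygen it is leaving? Here O4-H4 at the transition state of the cyclopentyl member, 1.20 Å, is longer than that bond at the transition state of the acetoxymethyl member, 1.15 Å. Do those two lengths mean unequal progress? The computed answer is that at the transition state of the acetoxymethyl member, H4-O8 and O4-H4 are about equally far along.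

Where on the path do these saddle points stand? Along the reaction coordinate, the transition state is central in both members.

Where does the step end? For the two sides, the reaction energy in electronic energy between the separate, relaxed molecules of the two sides at ωB97M-V/def2-TZVP//B3LYP-D3(BJ)/def2-SVP in the gas phase for the cyclopentyl member, 3.1 kcal/mol, is higher than that for the acetoxymethyl member, -1.5 kcal/mol.

And at the level of the geometries themselves? There, the barrier in electronic energy above the separated molecules at B3LYP-D3(BJ)/def2-SVP in the gas phase for the cyclopentyl member, 20.1 kcal/mol, is higher than that for the acetoxymethyl member, 17.3 kcal/mol.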